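Student: In `C=[CH:8][N:6](N)[C:3](=C)[OH:9]>>C=[CH:8][OH:9].C=[C:3]=[N:6]N`, which bonds are made and broken, and how high is the barrier?

Tutor: C8-O9 forms, N6-C8 breaks and C3-O9 breaks. A class here gathers steps in which the same bonds change; in this step a carbon-oxygen bond forms, a carbon-nitrogen bond breaks, a carbon-oxygen bond breaks and a carbon-nitrogen single bond becomes a double bond; its fellow members are steps that start from one molecule, from two public data sets, recomputed here. Of a structure only the changing bonds, and which of them have an atom in common, decide on membership; 10 non-hydrogen atoms is the largest member's size.

Now look at the atoms themselves. The reactant `C=[CH:8][N:6](N)[C:3](=C)[OH:9]` is one open-chain molecule with no ring as drawn and no formal charge. N6 is its hub, with three single bonds: to C8, to C3 and to an amino group. The amino group carries two hydrogens, and N6 itself carries none. C8 bears one hydrogen and a double bond to a methylene end, which makes a vinyl group on N6. C3 bears no hydrogen; it has a double bond to a second methylene end and a single bond to the hydroxyl oxygen O9. The two carbon-carbon double bonds are joined through N6. O9 and C8 are three bonds apart, by way of C3 and N6. At the saddle point, C8, N6, C3 and O9 form a ring of four atoms. N6-C3 rises to a double bond. Of the seven non-hydrogen atoms of the reactant, three end up in one product and four in the other. The product `C=[CH:8][OH:9]` is vinyl alcohol, with O9 now on C8. In `C=[C:3]=[N:6]N`, C3 has double bonds to N6 and to its methylene end, and N6 bears C3 and the amino group.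

The two barriers told here count from the minimum at the reactant end of the path; in this class one molecule passes through the saddle point; all at B3LYP-D3(BJ)/def2-SVP, geometries and harmonic frequencies too, as an ideal gas at 298.15 K and 1 atm. The Gibbs free energy of activation is the electronic barrier plus the changes in zero-point energy and thermal enthalpy, plus the entropy term, which is minus the temperature times the change in entropy. -2.5 kcal/mol: that is the correction of this step, whose barrier is 85.9 kcal/mol in electronic energy and 83.4 kcal/mol in free energy. 134 steps of the class are counted: their median correction is -2.9 kcal/mol, and four of five run from -4.4 kcal/mol to -1.5 kcal/mol; this step's correction lies inside that range. To estimate a further step of this class, take 2.9 kcal/mol off its electronic barrier and expect to be within 1.5 kcal/mol, as for at least four in five counted steps. What the median correction gives here, 83.0 kcal/mol, misses the computed 83.4 kcal/mol by 0.4 kcal/mol: inside the margin.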